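Which bonds change in the step `c1(c2ncn(Cc3cc(OCC4CCCCC4)c(c([c:4]3)OC[CH:9]=[CH2:1])O)c2ncn1)N>>n1c(c2c(n(cn2)Cc2cc(OCC3CCCCC3)c(O)c3[c:4]2[C@H:9]([CH2:1])CO3)nc1)N`, and what does the calculation give for its geometry and energy? In the reactant, C4 is the benzene ring carbon with the unpaired electron. On one side it has the ring carbon bearing the allyloxy oxygen, and on the other the ring carbon bearing the methylene group that links the benzene ring to the adenine unit. The allyl chain runs from that oxygen through a methylene group to C9, which is double-bonded to the terminal methylene carbon C1. In the product, C9 is bonded to C4, a new ring closes through the oxygen and the methylene group, and C1 carries the unpaired electron. C9-C4 forms and C1-C9 drops to a single bond. What happens here is a closure of a five-membered ring by an aryl radical onto an allyl group.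

How long is C9-C4 at the transition state, and how far has C1-C9 stretched there? The double bond of the reactant has C1-C9 at 1.32 Å in the path's first minimum. The transition state shows a C9-C4 separation of 2.31 Å in the transition structure and a C1-C9 distance of 1.35 Å in the transition structure. The product has C9-C4 measuring 1.53 Å at the end of the path and a C1-C9 distance of 1.48 Å at the product end of the path.

How high does the barrier lie, and where does the step finish? For the energies, barriers start from the reactant-side minimum, as gas-phase electronic energy. A neural network potential named OrbMol v2 yielded both energies and geometries. The calculation yields a barrier that comes to 2.2 kcal/mol. For the step as a whole there is a reaction energy that comes to -33.7 kcal/mol between the path's two minima. A single starting conformer lies behind the barrier. The potential mimics ωB97M-V in def2-TZVPD.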